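Five atoms make up the ring in which the bonds change, and the drawing shows all of them: `C[C:9](C)=[S+:5][O-:4].Clc1cccc([C:2]#[CH:6])c1>>C[C:9]1(C)[S:5][O:4][C:2](c2cccc(Cl)c2)=[CH:6]1`. The step drawn here, read from left to right, is a 1,3-dipolar cycloaddition of a sulfine (a thiocarbonyl oxide) to an alkyne. On the left, C9 carries two methyl groups and is double-bonded to S5, and S5 holds O4, with a formal plus on sulfur and a formal minus on oxygen. On the alkyne, C6 carries the hydrogen and C2 carries the chlorinated benzene ring. Two bonds form: C9-C6 at one end and O4-C2 at the other. C9-S5 drops to a single bond, and the triple bond C6-C2 ends as a double bond in the product. The formal charges are gone there, and the new ring runs from C9 through S5, O4, C2 and C6 back to C9.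

When I read a barrier, I want to know what stands behind the number. How high is the climb to this ring? If the same structures are scored by other methods, what does each one give? What happens to the climb once a continuum surrounds the molecules? And where does the path end?

To put a number on it, unless something else is named, an energy here is an electronic energy at ωB97M-V/def2-TZVP on geometries from B3LYP-D3(BJ)/def2-SVP in the gas phase and a barrier is counted from the separated molecules. For this step the calculation gives a barrier of 23.5 kcal/mol above the separated molecules, in electronic energy at ωB97M-V/def2-TZVP//B3LYP-D3(BJ)/def2-SVP in the gas phase.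

Now the structures stay fixed and only the scoring method changes. One set of structures, the saddle point and the minima on both sides as optimised at B3LYP-D3(BJ)/def2-SVP, gives a barrier in electronic energy above the separated molecules in the gas phase of 12.9 kcal/mol at B3LYP-D3(BJ)/def2-SVP, 12.2 kcal/mol at B3LYP-D3(BJ)/6-31G(d), 20.5 kcal/mol at B3LYP-D3(BJ)/def2-TZVP, 19.4 kcal/mol at PBE0-D3(BJ)/def2-TZVP and 23.5 kcal/mol at ωB97M-V/def2-TZVP. Each shift can be read against the method that supplied the geometries. From B3LYP-D3(BJ)/def2-SVP to B3LYP-D3(BJ)/6-31G(d)//B3LYP-D3(BJ)/def2-SVP the barrier, counted from the separated molecules, moves by 0.7 kcal/mol: the two values count as about the same; both barriers are in electronic energy in the gas phase. Next, from B3LYP-D3(BJ)/def2-SVP to B3LYP-D3(BJ)/def2-TZVP//B3LYP-D3(BJ)/def2-SVP the barrier, counted from the separated molecules, rises by 7.6 kcal/mol; both barriers are in electronic energy in the gas phase. The third comparison is this one: from B3LYP-D3(BJ)/def2-SVP to PBE0-D3(BJ)/def2-TZVP//B3LYP-D3(BJ)/def2-SVP the barrier, counted from the separated molecules, rises by 6.5 kcal/mol; both barriers are in electronic energy in the gas phase.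

Last come the surroundings, in four continuum treatments. In the opening case, at B3LYP-D3(BJ)/def2-SVP, in electronic energy, a conductor-like polarizable continuum model of toluene in place of the gas phase raises the barrier, counted from the separated molecules, by 1.6 kcal/mol. The second case is close kin: at B3LYP-D3(BJ)/def2-SVP, in electronic energy, the SMD (solvation model based on density) continuum model of toluene in place of the gas phase raises the barrier, counted from the separated molecules, by 1.7 kcal/mol. Turning to the other solvent, at B3LYP-D3(BJ)/def2-SVP, in electronic energy, a conductor-like polarizable continuum model of acetonitrile in place of the gas phase raises the barrier, counted from the separated molecules, by 3.0 kcal/mol. In the final case, at B3LYP-D3(BJ)/def2-SVP, in electronic energy, the SMD (solvation model based on density) continuum model of acetonitrile in place of the gas phase raises the barrier, counted from the separated molecules, by 2.5 kcal/mol.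

The path ends at the ring `CC1(C)C=C(c2cccc(Cl)c2)OS1`. The geometry method reports a -50.5 kcal/mol reaction energy between the minima at the two ends of the path, in electronic energy at B3LYP-D3(BJ)/def2-SVP in the gas phase. The calculation finds a -42.0 kcal/mol reaction energy between the minima at the two ends of the path, in electronic energy at ωB97M-V/def2-TZVP//B3LYP-D3(BJ)/def2-SVP in the gas phase.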